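`C[S@:6]([CH2:9][C:8](C(F)(F)F)=[CH2:3])=[O:2]`

Take the bonds C3-O2 and C9-S6 in `C[S@:6]([CH2:9][C:8](C(F)(F)F)=[CH2:3])=[O:2]>>C[S:6][O:2][CH2:3][C:8](C(F)(F)F)=[CH2:9]`: which of them has to be made, and which has to be broken? The step drawn here, read from left to right, is a [2,3]-sigmatropic rearrangement of an allylic sulfoxide or selenoxide (the Mislow-Evans type). C3-O2 forms and C9-S6 breaks. What are you looking at on the left? The reactant is an allyl sulfoxide. S6 carries a methyl group, the oxygen O2 through a double bond, and the methylene carbon C9, and as drawn S6 is a stereocentre. C9 is joined to C8, and C8 carries the trifluoromethyl group and a double bond to the terminal methylene carbon C3. And on the right? The product is a sulfenate ester, in which S6 has two neighbours, the methyl group and O2. What becomes of the drawn double bonds? C3-C8 drops to a single bond, C8-C9 rises to a double bond, and S6-O2 drops to a single bond. C9 is the terminal methylene carbon of the product, and C3 is a methylene carbon between O2 and C8. At the saddle point, the reacting atoms form a ring of five atoms. A barrier is counted from the reactant at its lowest located minimum; all barriers rest on electronic energies from B3LYP-D3(BJ)/def2-SVP; the structures are the gas-phase ones throughout, and a solvent model is laid on them in single-point calculations. This step has a barrier of 13.3 kcal/mol in the gas phase and one of 15.5 kcal/mol in a conductor-like polarizable continuum model of acetonitrile, a shift of +2.2 kcal/mol with the change of medium. Among the steps counted for the class, 157 in all, the median shift of the barrier is +2.8 kcal/mol; eight of ten lie between +1.9 kcal/mol and +3.4 kcal/mol; this step is one of the counted; it lies within that span. With a further step of the class in view, add 2.8 kcal/mol to its barrier in the gas phase to estimate the one in the conductor-like model of acetonitrile, the margin being 0.9 kcal/mol (so far does the span reach from its median); the margin is as wide as the shift scatters in the class and says nothing of a model's accuracy. Taking this step as the case, 13.3 kcal/mol plus 2.8 kcal/mol is 16.1 kcal/mol; the barrier computed in the conductor-like model of acetonitrile is 15.5 kcal/mol, a distance of 0.6 kcal/mol, inside the margin; without the 2.8 kcal/mol of the rule the gap is 2.2 kcal/mol. This step's gas-phase barrier is better taken from ωB97M-V/def2-TZVP, which on the same geometries gives 25.1 kcal/mol.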